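Two bonds have to be made in `c1csc([C:3]#[N+:4][O-:9])c1.CS[C:8]#[C:7]C>>CS[c:8]1[o:9][n:4][c:3](-c2cccs2)[c:7]1C`: C3-C7 and O9-C8, and as drawn no bond has to be broken outright. On the left, C3 carries the thiophene ring and is triply bonded to N4. N4 holds the positive charge, and O9, attached to N4, holds the negative charge. In the partner, C7-C8 is a triple bond, with the methylthio group on C8 and the methyl group on C7. C3 has to bond to C7 and O9 has to bond to C8, so the two ends of one molecule close onto the two ends of the other. The product has a new five-membered ring, with the thiophene ring attached at C3 and the two other groups kept on their carbons.

As drawn, from left to right, this step is a 1,3-dipolar cycloaddition of a nitrile oxide to an alkyne.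

The saddle point and the minima on both sides were optimised at B3LYP-D3(BJ)/def2-SVP. At that saddle point, the reacting atoms form a ring of five atoms. Every other level in this account is a single point on those same structures. A synthetic chemist reading the result has three plain questions. How high is the barrier at each level? What reaction energy goes with it? What is the shift in the barrier for each single point?

The level is B3LYP-D3(BJ)/def2-SVP in the gas phase, the energies are given in electronic energy and a barrier is counted from the separated molecules, unless something else is named. The optimised structures themselves carry an 11.0 kcal/mol barrier in electronic energy above the separated molecules at B3LYP-D3(BJ)/def2-SVP in the gas phase. The first single point brings a 15.5 kcal/mol barrier in electronic energy above the separated molecules at M06-2X/6-31G(d)//B3LYP-D3(BJ)/def2-SVP in the gas phase. Next, a different method on the small basis set gives a 15.9 kcal/mol barrier in electronic energy above the separated molecules at ωB97X-D/def2-SVP//B3LYP-D3(BJ)/def2-SVP in the gas phase. That same method on its other basis set yields an 18.6 kcal/mol barrier in electronic energy above the separated molecules at ωB97X-D/def2-TZVP//B3LYP-D3(BJ)/def2-SVP in the gas phase.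

Now the finished ring against the two starting molecules. The level of the geometry assigns the step a -78.0 kcal/mol reaction energy in electronic energy between the separate, relaxed molecules of the two sides at B3LYP-D3(BJ)/def2-SVP in the gas phase. The first single point comes with a -86.1 kcal/mol reaction energy in electronic energy between the separate, relaxed molecules of the two sides at M06-2X/6-31G(d)//B3LYP-D3(BJ)/def2-SVP in the gas phase. The second has a -84.0 kcal/mol reaction energy in electronic energy between the separate, relaxed molecules of the two sides at ωB97X-D/def2-SVP//B3LYP-D3(BJ)/def2-SVP in the gas phase. The third ends with a -78.4 kcal/mol reaction energy in electronic energy between the separate, relaxed molecules of the two sides at ωB97X-D/def2-TZVP//B3LYP-D3(BJ)/def2-SVP in the gas phase.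

Back to the barrier, and to the shift for each single point, in the same order. For the first, going from B3LYP-D3(BJ)/def2-SVP to M06-2X/6-31G(d)//B3LYP-D3(BJ)/def2-SVP, in electronic energy in the gas phase, raises the barrier, counted from the separated molecules, by 4.5 kcal/mol. For the second, going from B3LYP-D3(BJ)/def2-SVP to ωB97X-D/def2-SVP//B3LYP-D3(BJ)/def2-SVP, in electronic energy in the gas phase, raises the barrier, counted from the separated molecules, by 4.9 kcal/mol. For the third, going from B3LYP-D3(BJ)/def2-SVP to ωB97X-D/def2-TZVP//B3LYP-D3(BJ)/def2-SVP, in electronic energy in the gas phase, raises the barrier, counted from the separated molecules, by 7.6 kcal/mol.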